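`C[C:1](O)=[O:7].N=[C:9](N)[NH2:6]`

The ring to keep in mind has four atoms at the saddle point, C1, N6, C9 and O7, and it belongs to this reaction: `C[C:1](O)=[O:7].N=[C:9](N)[NH2:6]>>[H]/N=[C:9](\N)[O:7][C:1](C)(O)[NH2:6]`. The steps classed with this one are steps that start from two molecules, taken from a public data set and computed anew; they share one pattern of bonds with it: a carbon-nitrogen bond forms, a carbon-oxygen bond forms, a carbon-nitrogen bond breaks and a carbon-oxygen double bond becomes a single bond. Membership goes by the changing bonds and by which of them share an atom, not by what else the molecules bear; the largest member has 10 non-hydrogen atoms. Notes for later, molecule by molecule. The left-hand molecule is acetic acid. C1 is its carboxyl carbon, bearing a methyl group, a hydroxyl group and O7, the oxygen joined to it by a double bond. The right-hand molecule is guanidine. C9 is the carbon at its heart, and it bears three nitrogens: an imine nitrogen joined by a double bond, an amino nitrogen, and N6, a further amino nitrogen with two hydrogens. Now the changes, atom pair by atom pair. C1-N6 forms, joining the guanidine nitrogen to the acid carbon. O7-C9 forms, joining the acid oxygen to the guanidine carbon. C9-N6 breaks, and N6 is left bonded to C1 alone among the two carbons. C1-O7 drops to a single bond. The two molecules have become one open-chain product, with O7 as the link between C1 and C9. C1 now bears four singly bonded groups: methyl, hydroxyl, the amino group of N6 and O7. C9 now bears O7, the imine nitrogen and one amino group. One level throughout, B3LYP-D3(BJ)/def2-SVP, geometries and harmonic frequencies included; 298.15 K, ideal gases at 1 atm each; in this class two molecules meet at the saddle point; each barrier is taken from the separated molecules. To the electronic barrier are added the changes in zero-point energy and thermal enthalpy and the entropy term, which is minus the temperature times the change in entropy. This step has an electronic barrier of 48.0 kcal/mol; in free energy it stands at 62.8 kcal/mol: a correction of +14.8 kcal/mol. Two molecules become one unit at the saddle point, so free motion turns into vibration: the entropy term alone comes to +15.0 kcal/mol. Over 120 counted steps of the class: a median correction of +14.0 kcal/mol, +11.8 kcal/mol to +15.4 kcal/mol for four in five; this step's correction lies inside that range. With only the electronic barrier of a further step in hand: add 14.0 kcal/mol, keep 2.2 kcal/mol as margin; at least four of five counted steps lay inside. This step's own sum, 62.0 kcal/mol, misses the computed 62.8 kcal/mol by 0.8 kcal/mol: inside the margin.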